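An aryl group and an exocyclic carbonyl oxygen stand on the two carbons of a five-membered ring that also holds two oxygens and one nitrogen: `O=[c:1]1[o:5][n:6][c:9](-[c:4]2cccc(-c3ccco3)c2)[o:8]1>>O=[C:1]=[O:5].c1coc(-c2ccc[c:4]([N:6]=[C:9]=[O:8])c2)c1`. As drawn, from left to right, this step is a loss of carbon dioxide from a dioxazolone to an isocyanate (the Lossen type).

In the reactant, C1 is the carbonyl carbon. Beyond its exocyclic oxygen it bears the two ring oxygens, O5 and O8, and it carries no carbon substituent. O5 links C1 to N6, so the ring contains a single bond between oxygen and nitrogen, N6-O5. N6 bears no substituent outside the ring and no hydrogen, and as drawn it is joined to C9 by a double bond. C9 is the ring carbon with the aryl group: it is bonded to N6, to O8 and to C4, the benzene carbon that holds the heterocycle. The benzene ring carries one further substituent, a furan ring, meta to C4. The furan is attached through the carbon next to its oxygen, and none of its bonds belongs to the reacting set.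

Three bonds break in this step. N6-O5 breaks, and C1-O8 breaks, so the five reacting ring atoms no longer form a ring. C4-C9 also breaks, which detaches the aryl group from C9. One bond forms, C4-N6, and the aryl group now stands on the nitrogen. In the products O5-C1 rises to a double bond, so C1 bears two double bonds as the carbon of carbon dioxide. C9-O8 rises to a double bond as well, and C9 is now the carbon of the isocyanate group, bonded to N6 and O8 alone.

In this class one molecule passes through the saddle point; level, geometries and harmonic frequencies: B3LYP-D3(BJ)/def2-SVP; an ideal gas, 298.15 K, 1 atm; barriers count from the reactant at its lowest located minimum. From electronic to Gibbs free energy a barrier adds three changes: zero-point energy, thermal enthalpy, and entropy times minus the temperature. The barrier goes from 42.4 kcal/mol in electronic energy to 37.4 kcal/mol in free energy: by -5.0 kcal/mol. By itself the entropy term is -2.5 kcal/mol: on one molecule's way to the saddle point, translation and nearly all rotation stay as they were. Four in five of 233 counted reactions of the class show a correction from -4.8 kcal/mol to -3.7 kcal/mol, median -4.2 kcal/mol; here it lies under that range. For a further reaction of the class: its electronic barrier less 4.2 kcal/mol, margin 0.6 kcal/mol: enough in at least four of five counted reactions. What the median correction gives here, 38.2 kcal/mol, misses the computed 37.4 kcal/mol by 0.8 kcal/mol: outside the margin.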